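`C1COC([C:8]2=[CH:1][CH2:3]O[CH2:4]2)O1`

The question is how high the barrier stands for the loss of two hydrogens from a five-membered ring when one group on that ring is changed, and what other quantity goes along with it.

The position that varies is C8, and eight groups are tried there: phenoxy, cyclobutyl, 3-pyridyl, the saturated ring with two oxygens in `C1=C(C2OCCO2)COC1`, cyclopentyl, 4-pyridyl, 3-furyl and 2-furyl. Written out for the phenoxy member, the reaction is `c1ccc(O[C:8]2=[CH:1][CH2:3]O[CH2:4]2)cc1>>c1ccc(O[c:8]2[cH:1][cH:3]o[cH:4]2)cc1.[H][H]`: the reactant `C1=C(Oc2ccccc2)COC1` gives `c1ccc(Oc2ccoc2)cc1` and `[H][H]`.

All eight reactants share one ring as drawn: five atoms, with the ring oxygen between C3 and C4, a double bond between C8 and C1, C1 bonded to C3, and C8 bonded to C4. H3 is bonded to C3 and H4 to C4. In the same step, H4-H3 forms, H4-C4 breaks and C3-H3 breaks. Three further bonds change as drawn: C4-C8 rises to a double bond, C1-C3 rises to a double bond, and C8-C1 drops to a single bond.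

C8 carries neither of the departing hydrogens. It is bonded directly to C4, which gives up H4, and to C1, which is the neighbour of C3, the carbon that gives up H3.

As drawn, the eight members fall into three sets by the atom bonded to C8. In the phenoxy member that atom is an oxygen, which also carries a six-membered carbon ring. In the cyclobutyl and cyclopentyl members and in `[CH:1]1=[C:8](C2OCCO2)[CH2:4]O[CH2:3]1` it is a saturated ring carbon, and in `[CH:1]1=[C:8](C2OCCO2)[CH2:4]O[CH2:3]1` that carbon bears two oxygens. In the remaining four it is a carbon of an unsaturated ring: six-membered with one nitrogen in the pyridyl pair, five-membered with one oxygen in the furyl pair. In the 2-furyl member the ring oxygen is bonded directly to the carbon attached to C8, and in the 3-furyl member one carbon lies between them. In the 3-pyridyl member one carbon lies between the attached carbon and the nitrogen, and in the 4-pyridyl member two carbons lie between them on either path around the ring.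

How high are the barriers, how far have the bonds come at the transition state, and how large is the reaction energy?

For the energies, the level is ωB97M-V/def2-TZVP//B3LYP-D3(BJ)/def2-SVP in the gas phase and the energies are given in electronic energy, unless something else is named; a barrier is counted from the reactant at its lowest located minimum. Setting the oxygen-linked member beside a saturated one, the barrier in electronic energy above the reactant at its lowest located minimum at ωB97M-V/def2-TZVP//B3LYP-D3(BJ)/def2-SVP in the gas phase for the phenoxy member, 55.9 kcal/mol, is higher than that for the cyclobutyl member, 54.6 kcal/mol. For a pair taken from the other two sets, the barrier in electronic energy above the reactant at its lowest located minimum at ωB97M-V/def2-TZVP//B3LYP-D3(BJ)/def2-SVP in the gas phase for the 3-pyridyl member, 54.1 kcal/mol, and that for the 1,3-dioxolan-2-yl member, 53.9 kcal/mol, are about the same. A second pair from those sets gives this comparison: the barrier in electronic energy above the reactant at its lowest located minimum at ωB97M-V/def2-TZVP//B3LYP-D3(BJ)/def2-SVP in the gas phase for the cyclopentyl member, 54.4 kcal/mol, and that for the 4-pyridyl member, 53.9 kcal/mol, are about the same. Within the furyl pair, the barrier in electronic energy above the reactant at its lowest located minimum at ωB97M-V/def2-TZVP//B3LYP-D3(BJ)/def2-SVP in the gas phase for the 3-furyl member, 55.3 kcal/mol, and that for the 2-furyl member, 55.1 kcal/mol, are about the same. Across all eight, the calculation finds a range of 2.0 kcal/mol between the lowest and the highest value of the barrier in electronic energy above the reactant at its lowest located minimum at ωB97M-V/def2-TZVP//B3LYP-D3(BJ)/def2-SVP in the gas phase in the series.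

Now the transition state, where bond orders are Wiberg bond orders in the IAO basis, at B3LYP-D3(BJ)/def2-SVP. The transition state is central in all eight members. In the calculation, the three forming and breaking bonds have made 48% of their change in bond order on average at the transition state of the phenoxy member. The optimised saddle point of the phenoxy member has H4-H3 at 1.06 Å and H4-C4 at 1.51 Å and C3-H3 at 1.51 Å, with a synchronicity of 0.95 at the transition state of the phenoxy member. For the two breaking bonds of this member, H4-C4 and C3-H3 are about equally far along at the transition state of the phenoxy member. The member whose group on C8 bears two oxygens offers a second case: the three forming and breaking bonds have made 47% of their change in bond order on average at the transition state of the 1,3-dioxolan-2-yl member. Turning to the 2-furyl member, C3-H3 at the transition state of the 2-furyl member, 1.53 Å, is longer than H4-C4, 1.49 Å. For the same two bonds, at the transition state of the 2-furyl member, C3-H3 and H4-C4 are about equally far along.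

The remaining quantity is the reaction energy, taken set by set. The phenoxy member has a reaction energy for the phenoxy member of 18.0 kcal/mol in electronic energy between the separate, relaxed molecules of the two sides at ωB97M-V/def2-TZVP//B3LYP-D3(BJ)/def2-SVP in the gas phase. The members with a saturated carbon on C8 come with a reaction energy for the cyclobutyl member of 15.0 kcal/mol in electronic energy between the separate, relaxed molecules of the two sides at ωB97M-V/def2-TZVP//B3LYP-D3(BJ)/def2-SVP in the gas phase, a reaction energy for the cyclopentyl member of 14.8 kcal/mol in electronic energy between the separate, relaxed molecules of the two sides at ωB97M-V/def2-TZVP//B3LYP-D3(BJ)/def2-SVP in the gas phase and a reaction energy for the 1,3-dioxolan-2-yl member of 14.3 kcal/mol in electronic energy between the separate, relaxed molecules of the two sides at ωB97M-V/def2-TZVP//B3LYP-D3(BJ)/def2-SVP in the gas phase. The pyridyl pair has a reaction energy for the 3-pyridyl member of 14.7 kcal/mol in electronic energy between the separate, relaxed molecules of the two sides at ωB97M-V/def2-TZVP//B3LYP-D3(BJ)/def2-SVP in the gas phase and a reaction energy for the 4-pyridyl member of 14.5 kcal/mol in electronic energy between the separate, relaxed molecules of the two sides at ωB97M-V/def2-TZVP//B3LYP-D3(BJ)/def2-SVP in the gas phase. The furyl pair has a reaction energy for the 2-furyl member of 15.6 kcal/mol in electronic energy between the separate, relaxed molecules of the two sides at ωB97M-V/def2-TZVP//B3LYP-D3(BJ)/def2-SVP in the gas phase and a reaction energy for the 3-furyl member of 15.8 kcal/mol in electronic energy between the separate, relaxed molecules of the two sides at ωB97M-V/def2-TZVP//B3LYP-D3(BJ)/def2-SVP in the gas phase.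

Does the reaction energy go along with the barrier here?

Among the eight members, in every pair that differs in both, the lower barrier in electronic energy above the reactant at its lowest located minimum at ωB97M-V/def2-TZVP//B3LYP-D3(BJ)/def2-SVP in the gas phase goes with the lower reaction energy between the separate, relaxed molecules of the two sides.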